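Start with what the drawing shows you, the groups on and next to the reacting atoms: `C1CC[CH:1]=[C:7]([CH:6]=[CH2:5])C1.c1ccc([CH:3]=[S:8])cc1>>c1ccc([C@@H:3]2[CH2:5][CH:6]=[C:7]3CCCC[C@@H:1]3[S:8]2)cc1`. The step drawn here, read from left to right, is a hetero-Diels-Alder reaction of a diene with a thiocarbonyl compound. What are the two molecules on the left? The diene is `[CH2:5]=[CH:6][C:7]1=[CH:1]CCCC1`, a six-membered carbon ring with one double bond in it, between C1 and C7. C7 carries a vinyl group made up of C6 and C5, so the diene runs C1, C7, C6, C5. What sits at its two ends? C5 is a bare methylene end, while C1 is a ring carbon with one hydrogen, and its other ring neighbour is a methylene group. The partner is `[S:8]=[CH:3]c1ccccc1`, with a double bond between C3 and the sulfur atom S8. C3 bears a phenyl group and one hydrogen, and S8 bears nothing beyond C3. And on the right? You find one molecule, `[CH:6]1=[C:7]2CCCC[C@@H:1]2[S:8][C@H:3](c2ccccc2)[CH2:5]1`, in which a new six-membered ring runs C3, C5, C6, C7, C1, S8 and shares the C7-C1 bond with the carbon ring. Which bonds are new? C5-C3 forms, and C1-S8 forms. Which are gone? Three double bonds: C5-C6, C7-C1 and C3-S8 each drops to a single bond, and C6-C7 rises to a double bond. C3 now holds the phenyl group, a hydrogen, C5 and S8. C1 holds a hydrogen, S8, C7 and the ring methylene group, and the product is drawn with a defined configuration at both of these carbons. Electronic energies in the gas phase are used throughout; both levels are run on one set of geometries, from B3LYP-D3(BJ)/def2-SVP; a reaction energy is the difference between the separate, relaxed molecules of the two sides. At B3LYP-D3(BJ)/def2-SVP this step's reaction energy is -36.4 kcal/mol; at B3LYP-D3(BJ)/def2-TZVP it is -30.5 kcal/mol, a shift of +5.9 kcal/mol. Among the 160 steps counted for this class, shifts run from +4.4 kcal/mol to +6.3 kcal/mol in eight cases of ten, with a median of +5.4 kcal/mol; among those counted, this step lies inside that span. As to a further step of the class, add 5.4 kcal/mol to its reaction energy at B3LYP-D3(BJ)/def2-SVP to estimate the one at B3LYP-D3(BJ)/def2-TZVP; 1.0 kcal/mol is the margin (how far that span reaches from its median); that margin is on the change of level alone. Worked on this step, -36.4 kcal/mol plus 5.4 kcal/mol makes -31.0 kcal/mol, against -30.5 kcal/mol at B3LYP-D3(BJ)/def2-TZVP, 0.5 kcal/mol away, inside the margin; without the median shift the two values lie 5.9 kcal/mol apart. With the geometries unchanged, a better level, ωB97M-V/def2-TZVP, gives this step a reaction energy of -39.7 kcal/mol.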